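Student: A paper quotes one barrier for this cycloaddition; how high is that barrier when the level of theory is changed?

Tutor: Let us begin with the two molecules as drawn. In `FC(F)(F)[C:4]#[N+:8][O-:2]` the carbon C4 carries a trifluoromethyl group and is triply bonded to N8, which bears a formal positive charge; O2, with a formal negative charge, sits at the other end. In `CN(C)/[CH:6]=[CH:3]/C=O` the double bond C6-C3 has a dimethylamino group on C6 and an aldehyde group on C3. The product is `CN(C)[C@@H:6]1[C:4](C(F)(F)F)=[N:8][O:2][C@H:3]1C=O`. Reading one side against the other, C4-C6 forms and O2-C3 forms, so the dimethylamino carbon is joined to the carbon with the trifluoromethyl group, and the aldehyde carbon's neighbour C3 is joined to oxygen. C4-N8 drops to a double bond and C6-C3 drops to a single bond. At the saddle point the reacting atoms form a ring of five atoms, and the aldehyde's carbonyl group is s-cis to the reacting double bond C6-C3.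

Before any energy, the convention: what follows is electronic energy at B3LYP-D3(BJ)/def2-SVP in the gas phase wherever nothing else is named, with each barrier counted from the separated molecules. The saddle point and the minima on both sides were optimised there, and every other level is a single point on those structures.

What does leaving the geometry's own level do to the barrier, and by how much? Take the levels name by name. To start, going from B3LYP-D3(BJ)/def2-SVP to M06-2X/6-31G(d)//B3LYP-D3(BJ)/def2-SVP, in electronic energy in the gas phase, raises the barrier, counted from the separated molecules, by 3.3 kcal/mol. Next, going from B3LYP-D3(BJ)/def2-SVP to M06-2X/6-311+G(d,p)//B3LYP-D3(BJ)/def2-SVP, in electronic energy in the gas phase, raises the barrier, counted from the separated molecules, by 5.3 kcal/mol. Then, going from B3LYP-D3(BJ)/def2-SVP to ωB97X-D/6-311+G(d,p)//B3LYP-D3(BJ)/def2-SVP, in electronic energy in the gas phase, raises the barrier, counted from the separated molecules, by 5.3 kcal/mol. Finally, going from B3LYP-D3(BJ)/def2-SVP to ωB97M-V/def2-TZVP//B3LYP-D3(BJ)/def2-SVP, in electronic energy in the gas phase, raises the barrier, counted from the separated molecules, by 5.6 kcal/mol.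

How high, then, are the barriers themselves? The starting point of all four shifts is a barrier in electronic energy above the separated molecules at B3LYP-D3(BJ)/def2-SVP in the gas phase that comes to 10.9 kcal/mol. In the same order of levels, the calculation finds a barrier in electronic energy above the separated molecules at M06-2X/6-31G(d)//B3LYP-D3(BJ)/def2-SVP in the gas phase that comes to 14.2 kcal/mol. After it stands a barrier in electronic energy above the separated molecules at M06-2X/6-311+G(d,p)//B3LYP-D3(BJ)/def2-SVP in the gas phase that comes to 16.2 kcal/mol. The third single point yields a barrier in electronic energy above the separated molecules at ωB97X-D/6-311+G(d,p)//B3LYP-D3(BJ)/def2-SVP in the gas phase that comes to 16.2 kcal/mol. The fourth comes out as a barrier in electronic energy above the separated molecules at ωB97M-V/def2-TZVP//B3LYP-D3(BJ)/def2-SVP in the gas phase that comes to 16.5 kcal/mol.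

And what is the energy of the whole step, from the two separate reactants to the ring product? For the optimised structures themselves the computed value is a reaction energy in electronic energy between the separate, relaxed molecules of the two sides at B3LYP-D3(BJ)/def2-SVP in the gas phase that comes to -31.2 kcal/mol. The single points follow in the order used above, beginning with a reaction energy in electronic energy between the separate, relaxed molecules of the two sides at M06-2X/6-31G(d)//B3LYP-D3(BJ)/def2-SVP in the gas phase that comes to -45.2 kcal/mol. Then comes a reaction energy in electronic energy between the separate, relaxed molecules of the two sides at M06-2X/6-311+G(d,p)//B3LYP-D3(BJ)/def2-SVP in the gas phase that comes to -41.2 kcal/mol. Next in line is a reaction energy in electronic energy between the separate, relaxed molecules of the two sides at ωB97X-D/6-311+G(d,p)//B3LYP-D3(BJ)/def2-SVP in the gas phase that comes to -37.3 kcal/mol. The list closes with a reaction energy in electronic energy between the separate, relaxed molecules of the two sides at ωB97M-V/def2-TZVP//B3LYP-D3(BJ)/def2-SVP in the gas phase that comes to -41.0 kcal/mol.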